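Note to self, on what "the barrier" means for this step. Start with the groups in `CC(=O)/[CH:8]=[N+:4](/C)[O-:7].COB(OC)[CH:3]=[CH2:9]>>COB(OC)[C@H:3]1[C@@H:8](C(C)=O)[N:4](C)[O:7][CH2:9]1`. C8 carries the acetyl group and one hydrogen and is double-bonded to N4. N4 has a formal positive charge and carries a methyl group and O7, which has a formal negative charge. On the other partner, C3 carries the dimethoxyboryl group and C9 is a bare methylene end.

The step drawn here, read from left to right, is a 1,3-dipolar cycloaddition of a nitrone to an alkene.

Two bonds form, C8-C3 and O7-C9, and a five-membered ring closes. C8-N4 and C3-C9 each drop to a single bond. The transition state on this path is the exo one, with the acetyl carbonyl group s-trans to the C8-N4 double bond.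

The forecaster reasoned that the acetyl group would pull electron density out of the dipole and lower its frontier orbitals. It reasoned that the empty orbital on boron would make C3 the natural site for the bond to the nitrone carbon. Both substituents should flatten the barrier relative to a plain alkyl nitrone on a simple alkene. For the overall energy, the forecaster reasoned that turning two pi bonds into two sigma bonds should pay strongly. It argued that lost conjugation at the carbonyl and at boron would take some of that back. The forecaster thought the new ring with its oxygen-nitrogen bond would also cost some lone-pair repulsion.

Now the height of the saddle point. What follows is electronic energy at ωB97M-V/def2-TZVP on geometries from B3LYP-D3(BJ)/def2-SVP in the gas phase, with each barrier counted from the separated molecules, wherever nothing else is named. The calculation gives a 7.4 kcal/mol barrier at ωB97M-V/def2-TZVP//B3LYP-D3(BJ)/def2-SVP in the gas phase, in electronic energy, above the separated molecules. The blind forecast of 12.0 kcal/mol for the barrier in electronic energy above the separated molecules at ωB97M-V/def2-TZVP//B3LYP-D3(BJ)/def2-SVP in the gas phase came out 4.6 kcal/mol too high.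

Next, the kind of energy. Adding the zero-point term brings a 9.0 kcal/mol barrier at ωB97M-V/def2-TZVP//B3LYP-D3(BJ)/def2-SVP in the gas phase, in electronic energy with zero-point energy, above the separated molecules. Enthalpy comes to an 8.2 kcal/mol barrier at ωB97M-V/def2-TZVP//B3LYP-D3(BJ)/def2-SVP in the gas phase, in enthalpy, above the separated molecules.

The free energy of activation is the gap in free energy between the saddle point and the separated molecules, the quantity that enters the rate constant.

With harmonic modes the step has a 23.3 kcal/mol barrier at ωB97M-V/def2-TZVP//B3LYP-D3(BJ)/def2-SVP in the gas phase, in free energy (harmonic, 1 atm), above the separated molecules. The Grimme treatment of the low modes brings a 23.6 kcal/mol barrier at ωB97M-V/def2-TZVP//B3LYP-D3(BJ)/def2-SVP in the gas phase, in free energy (low modes after Grimme, 1 atm), above the separated molecules. Changing the standard state gives a 21.4 kcal/mol barrier at ωB97M-V/def2-TZVP//B3LYP-D3(BJ)/def2-SVP in the gas phase, in free energy (harmonic, 1 M), above the separated molecules. The same change on the Grimme value gives a 21.7 kcal/mol barrier at ωB97M-V/def2-TZVP//B3LYP-D3(BJ)/def2-SVP in the gas phase, in free energy (low modes after Grimme, 1 M), above the separated molecules.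

Then the level of theory. Level after level on the same structures (the saddle point and the minima on both sides, from B3LYP-D3(BJ)/def2-SVP), the barrier in electronic energy above the separated molecules in the gas phase reads 2.4 kcal/mol at B3LYP-D3(BJ)/def2-SVP, 14.1 kcal/mol at B3LYP/6-31G(d), 6.0 kcal/mol at M06-2X/6-311+G(d,p), 3.0 kcal/mol at M06-2X/6-31G(d) and 7.4 kcal/mol at ωB97M-V/def2-TZVP. Each level can be set against the one used for the geometries. In electronic energy in the gas phase, the change from B3LYP-D3(BJ)/def2-SVP to B3LYP/6-31G(d)//B3LYP-D3(BJ)/def2-SVP raises the barrier, counted from the separated molecules, by 11.7 kcal/mol. Likewise, in electronic energy in the gas phase, the change from B3LYP-D3(BJ)/def2-SVP to M06-2X/6-311+G(d,p)//B3LYP-D3(BJ)/def2-SVP raises the barrier, counted from the separated molecules, by 3.6 kcal/mol. For the smaller basis, in electronic energy in the gas phase, the change from B3LYP-D3(BJ)/def2-SVP to M06-2X/6-31G(d)//B3LYP-D3(BJ)/def2-SVP moves the barrier, counted from the separated molecules, by 0.6 kcal/mol: the two values count as about the same.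

Solvent comes last. For acetonitrile, the barrier, counted from the separated molecules, rises by 2.9 kcal/mol on the way from the gas phase into a conductor-like polarizable continuum model of acetonitrile, at B3LYP-D3(BJ)/def2-SVP, in electronic energy, and the barrier, counted from the separated molecules, rises by 2.8 kcal/mol on the way from the gas phase into the SMD (solvation model based on density) continuum model of acetonitrile, at B3LYP-D3(BJ)/def2-SVP, in electronic energy. For toluene, the barrier, counted from the separated molecules, rises by 1.7 kcal/mol on the way from the gas phase into a conductor-like polarizable continuum model of toluene, at B3LYP-D3(BJ)/def2-SVP, in electronic energy, and the barrier, counted from the separated molecules, rises by 2.2 kcal/mol on the way from the gas phase into the SMD (solvation model based on density) continuum model of toluene, at B3LYP-D3(BJ)/def2-SVP, in electronic energy.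

That leaves where the step leads. The path ends at a reaction energy of -28.4 kcal/mol at ωB97M-V/def2-TZVP//B3LYP-D3(BJ)/def2-SVP in the gas phase, in electronic energy, between the minima at the two ends of the path. The same ends give a reaction energy of -19.6 kcal/mol at B3LYP-D3(BJ)/def2-SVP in the gas phase, in electronic energy, between the minima at the two ends of the path. The step also has a reaction energy of -35.0 kcal/mol at ωB97M-V/def2-TZVP//B3LYP-D3(BJ)/def2-SVP in the gas phase, in electronic energy, between the separate, relaxed molecules of the two sides. The blind forecast of -28.0 kcal/mol for the reaction energy in electronic energy between the separate, relaxed molecules of the two sides at ωB97M-V/def2-TZVP//B3LYP-D3(BJ)/def2-SVP in the gas phase came out 7.0 kcal/mol too high.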